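Notes to self, on a tethered cycloaddition. The forecaster could see the structures, the bonds that change, the level of theory, the medium and what was asked, but no number of the calculation.

The step as drawn: `c1coc([C:6](COC/[CH:5]=[CH:1]/[CH:3]=[CH2:8])=[CH2:4])n1>>c1coc([C@@:6]23COC[C@@H:5]2[CH:1]=[CH:3][CH2:8][CH2:4]3)n1`

The step drawn here, read from left to right, is an intramolecular Diels-Alder reaction.

Reading the drawing: the diene is the chain C5, C1, C3, C8, with its double bonds at C1-C5 and C8-C3. The alkene is C4-C6, and C4 is a bare methylene end. C6 carries the oxazolyl group. A tether of methylene, oxygen and methylene joins C6 to C5. C8-C4 and C5-C6 form, C3-C1 rises to a double bond, and C1-C5, C8-C3 and C4-C6 each drop to a single bond. The product as drawn has a six-membered carbocycle fused to a five-membered ring that holds the oxygen. C6 ends up with four carbon neighbours. The path studied here has a cis ring fusion at its saddle point.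

Now the forecaster's reasoning, starting with the barrier. The forecaster reasoned that the intramolecular setting would save translational entropy. It thought the ether tether would have to fold into an eclipsed, boat-like arrangement. It judged that the oxazolyl group would activate the alkene only weakly. Building a quaternary center at C6 should add a further cost. The forecaster weighed these items to reach its figure for the barrier.

For the lengths, the forecaster argued that the oxazolyl group would polarize the alkene. It reasoned that the quaternary center forming at C6 would work the same way. Both effects should make C8-C4 the more advanced bond and C5-C6 the longer one. Both forming bonds were expected to be long relative to their final single-bond lengths. The forecaster judged the transition state central.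

On to the calculation, one bond at a time. For the ring bond between the two terminal carbons, the calculation has C8-C4 at 1.53 Å at the product end of the path and C8-C4 at 2.11 Å at the transition state. The forecast of 2.15 Å for C8-C4 came out 0.04 Å too long, which counts as a hit. For the bond joining the two tethered carbons, the same two points show C5-C6 at 1.55 Å at the product end of the path and C5-C6 at 2.43 Å at the transition state. The forecast of 2.30 Å for C5-C6 came out 0.13 Å too short, which counts as a hit.

Next, how far the bonding has come. Charges are IAO charges and bond orders are Wiberg bond orders in the IAO basis, at B3LYP-D3(BJ)/def2-SVP. The saddle point carries a bond order of 0.44 for C8-C4 at the transition state and a bond order of 0.24 for C5-C6. C8-C4 has made 44% of its change in bond order, and C5-C6 has made 24% of its change in bond order. The two forming bonds have made 34% of their change in bond order on average. The blind forecast that the transition state would be central does not hold: the transition state is early. At the transition state, C8-C4 is further along than C5-C6, because the bond order of C5-C6 at the transition state, 0.24, is smaller than that of C8-C4, 0.44.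

The old diene chain at this point has a bond order of 1.46 for C8-C3 at the transition state, a bond order of 1.36 for C3-C1 and a bond order of 1.54 for C1-C5. The alkene side has a bond order of 1.43 for C4-C6. Along the path the bonds change in one stage.

Last come the energies. Barriers are counted from the minimum at the reactant end of the path; unless something else is named they are given in free energy (low modes after Grimme, 1 atm), in the gas phase, at ωB97M-V/def2-TZVP//B3LYP-D3(BJ)/def2-SVP. The step as a whole comes out with a reaction energy of -36.2 kcal/mol in free energy (low modes after Grimme, 1 atm) between the minima at the two ends of the path at ωB97M-V/def2-TZVP//B3LYP-D3(BJ)/def2-SVP in the gas phase. Getting over the saddle point costs a 23.1 kcal/mol barrier in free energy (low modes after Grimme, 1 atm) above the minimum at the reactant end of the path at ωB97M-V/def2-TZVP//B3LYP-D3(BJ)/def2-SVP in the gas phase. The blind forecast of 27.0 kcal/mol for the barrier in free energy (low modes after Grimme, 1 atm) above the minimum at the reactant end of the path at ωB97M-V/def2-TZVP//B3LYP-D3(BJ)/def2-SVP in the gas phase came out 3.9 kcal/mol too high.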